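The first reaction as drawn is `Nc1c[cH:10][cH:15][o:12]1>>NC1=C[CH2:10][C-:15]=[O+:12]1`, and the second reaction as drawn is `[H]/[N:1]=[C:6](/[CH:4]=[C:14](/C)[C:11](C)=[CH2:3])[NH2:7]>>C[C:11]1([NH2:7])[CH2:3][C:14]1(C)[CH:4]=[C:6]=[NH:1]`. How far apart do the barrier of the hydrogen shift in the aminofuran and the barrier of the cyclopropane closure with amino migration in the open-chain amidine lie, in electronic energy and then in free energy, and which of the two is the higher?

I take nothing on trust, and I begin with what the drawings alone can settle. Take the first reaction. Its reactant is a ring of five atoms, four carbons and one oxygen, with an amino group on one of the carbons beside the oxygen. The ring oxygen is O12. On its other side stands C15, which carries H15, and next along the ring comes C10, which carries a hydrogen of its own. Counted off the drawing, the molecule has five bonds to hydrogen: two in the amino group and three on ring carbons. What changes is the place of one hydrogen. C15-H15 breaks and C10-H15 forms, and H15 ends on the neighbouring carbon. In the product `NC1=C[CH2:10][C-:15]=[O+:12]1` C10 carries two hydrogens and C15 carries none. C10-C15 drops to a single bond, and C15-O12 rises to a double bond. The drawing of the product puts a negative formal charge on C15 and a positive one on O12, where the reactant was drawn with no charge at all. The amino group, its carbon and the ring of five stay where they were. At the saddle point three of the four named atoms form a ring, and a bond that changes lies outside it.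

Now the second reaction. Its reactant `[H]/[N:1]=[C:6](/[CH:4]=[C:14](/C)[C:11](C)=[CH2:3])[NH2:7]` is an open chain. C6 is the carbon of an amidine: it holds a double bond to N1, which bears one hydrogen, a single bond to the amino nitrogen N7, and a single bond to C4. C4 is doubly bonded to C14; C14 bears a methyl group and is joined to C11; C11 bears a second methyl group and a double bond to the methylene end C3. Counted off the drawing, the molecule has twelve bonds to hydrogen: one on N1, two on N7, one on C4, six in the two methyl groups and two on C3. C14-C3 forms and C11-N7 forms, and C6-N7 breaks. None of the three touches a hydrogen. C11-C3 drops to a single bond, C14-C4 drops to a single bond, and C6-C4 rises to a double bond. The product is `C[C:11]1([NH2:7])[CH2:3][C:14]1(C)[CH:4]=[C:6]=[NH:1]`. It holds a ring of three carbons that the reactant lacked. Its members are C11, C3 and C14. The amino group has left the amidine carbon and now sits on C11, beside the methyl group there. C14 keeps its methyl group and carries the chain C4, C6, N1, in which C6 is drawn with a double bond on either side. No formal charge appears on either side of the arrow. At the saddle point six of the seven named atoms form a ring, and a bond that changes only in its computed order, C6-N1, lies outside it.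

Read side by side, the drawings share some features. Each reactant bears an amino group, and in each the atoms are merely rearranged. The differences are many. One reactant is a ring with an oxygen in it, the other a chain with two nitrogens. One product is drawn with formal charges, the other is drawn neutral throughout. One keeps its ring, the other makes one. One leaves its amino group in place and moves a hydrogen, the other moves the amino group and leaves every hydrogen on its atom. On the count of molecules and the part of hydrogen, in the first reaction a hydrogen is among the atoms whose bonds form or break, in the second reaction none is; both start from one molecule and end as one.

The level is ωB97M-V/def2-TZVP on geometries from B3LYP-D3(BJ)/def2-SVP in the gas phase throughout; each barrier is counted from the minimum at the reactant end of the path. A frequency calculation at B3LYP-D3(BJ)/def2-SVP gives the zero-point and thermal terms; the temperature is 298.15 K. From electronic energy to free energy, the first reaction's barrier in kcal/mol reads 62.1 (electronic energy), 58.8 (zero-point energy added), 58.7 (enthalpy), 58.9 (free energy, harmonic, 1 atm), 58.9 (free energy, low modes after Grimme, 1 M). The barrier of the second reaction, kind by kind, in kcal/mol: 62.4 (electronic energy), 61.1 (with zero-point energy), 60.4 (enthalpy), 62.5 (free energy, harmonic, 1 atm), 62.1 (free energy, low modes after Grimme, 1 M). From 1 atm to 1 M neither free-energy barrier moves: in each reaction one species becomes one saddle point. What is left of the last step once the standard state is set aside, 0.0 in the first reaction and -0.4 kcal/mol in the second, is the low modes' treatment after Grimme.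

For the hydrogen shift in the furan ring and the ring closure in the open chain, the two barriers, within 1.0 kcal/mol of each other in electronic energy, lie 3.2 kcal/mol apart in free energy (low modes after Grimme, 1 M), the second reaction's the higher. Is the shift of H15 from C15 to C10 an odd one among its kin? -3.3 kcal/mol is the first reaction's zero-point step; the 830 reactions from one molecule, where a hydrogen goes from carbon to carbon, have a median of -3.7, with the first tenth at -5.2 and the last at -2.7 kcal/mol: it lies between the two tenths. The amino migration gets the same check: among the 117 reactions from one molecule with no hydrogen among the atoms whose bonds form or break, whose changing bonds close a ring of six, the zero-point step has a median of -2.2 and its first and last tenth at -3.9 and -0.5 kcal/mol: the second reaction's, -1.3 kcal/mol, lies between these two tenths. With a hydrogen on the move in one drawing and all hydrogens staying on their atoms in the other, adding zero-point energy moves the first reaction's barrier by -3.3 and the second reaction's by -1.3 kcal/mol: the first reaction's step is the lower by 2.0 kcal/mol. Against the bonds to hydrogen counted off the drawings, above 2,500 cm-1 the first reaction has five modes in the reactant and four at the saddle point, the second twelve and twelve; in both the first count equals the number of bonds to hydrogen atoms. In the furan C15-H15 breaks, a bond to hydrogen, and the modes above 2,500 cm-1 move the first reaction's barrier by -4.6 and the second's by -0.1 kcal/mol: the first reaction's part is the lower by 4.5 kcal/mol; all other modes together move the first's by +1.3 and the second's by -1.2 kcal/mol. Now to other pairs: as in 79 of 100 pairs of this kind, the reaction with a hydrogen among the atoms whose bonds form or break has the lower zero-point step. The modes above 2,500 cm-1 are the stretches of the bonds to hydrogen; in the first reaction the hydrogen whose bond breaks has no such stretch at the saddle point, and that stretch's zero-point energy comes off the barrier.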